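`CS[C:8]1=[CH:2][C@H:11]2[CH:9]=[CH:3][C@:1]1(C)[O:7][C:6]2=O>>CS[c:8]1[c:1](C)[cH:3][cH:9][cH:11][cH:2]1.O=[C:6]=[O:7]`

`C[C@@:1]12[CH:3]=[CH:9][C@@H:11]([C:6](=O)[O:7]1)[CH:2]=[C:8]2C(F)(F)F>>C[c:1]1[cH:3][cH:9][cH:11][cH:2][c:8]1C(F)(F)F.O=[C:6]=[O:7]`

One class holds both reactions shown: taken from left to right as drawn, either one is a retro-Diels-Alder loss of carbon dioxide from the bicyclic adduct of a 2-pyrone and an alkyne.

One change separates the two left-hand structures: the group on C8 is a methylthio group, bound through its sulfur, in the methylthio member and a trifluoromethyl group in the trifluoromethyl member. Each left-hand side is one bicyclic molecule: a six-membered carbon ring of C1, C8, C2, C11, C9 and C3, with double bonds C2-C8 and C9-C3, bridged from C1 to C11 by O7 and C6, and C6 carries a carbonyl oxygen. Each right-hand side holds two molecules: carbon dioxide, made of C6, O7 and that carbonyl oxygen, and a benzene ring made of the six ring carbons. In both members two bonds break, C11-C6 and C1-O7, and C6-O7 rises to a double bond. The ring bonds C2-C8 and C9-C3, double on the left, and C1-C8, C3-C1, C11-C2 and C11-C9, single on the left, are all benzene ring bonds on the right. On the left, C8 is an end of neither breaking bond; it is bonded directly to C1, an end of C1-O7, and stands two bonds from C11. On the right, the group sits on ring carbon C8, next to the methyl-bearing C1.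

The reaction energies compared are electronic ones, for the gas phase; either member's reaction energy is a difference between the separate, relaxed molecules of the two sides: right-hand side less left-hand side; lower means more negative or less positive, and a lower member is named only where the two differ by more than 1.0 kcal/mol; at neither level is a structure relaxed again: reactants and products stand as optimised at B3LYP-D3(BJ)/def2-SVP.

The reaction energies at B3LYP-D3(BJ)/def2-SVP are -44.6 kcal/mol (the methylthio member) and -46.7 kcal/mol (the trifluoromethyl member); the difference comes to 2.1 kcal/mol, and the lower value belongs to the trifluoromethyl member.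

The methylthio member's reaction energy at ωB97M-V/def2-TZVP amounts to -39.9 kcal/mol, the trifluoromethyl member's to -42.3 kcal/mol; the trifluoromethyl member's reaction energy is the lower of the two, by 2.4 kcal/mol.

The difference, the trifluoromethyl member's reaction energy less the methylthio member's, is itself a reaction energy: that of a formal exchange, the trifluoromethyl member's reaction run forwards and the methylthio member's run backwards.

On going from B3LYP-D3(BJ)/def2-SVP to ωB97M-V/def2-TZVP the reaction energy of the methylthio member shifts by +4.7 kcal/mol, the one of the trifluoromethyl member by +4.4 kcal/mol; the difference was -2.1 kcal/mol and becomes -2.4 kcal/mol: a change of 0.3 kcal/mol.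

Within the class (326 counted pairs from 245 reactions), this change of level shifts a reaction energy by 3.7 kcal/mol and the difference within a pair by 0.3 kcal/mol, median sizes; in eight pairs out of ten the difference changes by at most 0.6 kcal/mol; a lower member can be named at B3LYP-D3(BJ)/def2-SVP in 247 pairs: at ωB97M-V/def2-TZVP the same member is lower in 227, the other in none, and the call is too close in 20; this pair is part of that count.

On a further pair from this class, the difference at B3LYP-D3(BJ)/def2-SVP serves as the estimate at ωB97M-V/def2-TZVP, to within 0.6 kcal/mol eight times out of ten; the lower member stays the lower in 227 of 247 pairs that can be ranked; single reaction energies are shifted at least twice as much, 3.7 kcal/mol against 0.3 kcal/mol in the median; agreement between the two settings is counted; the accuracy of either level is a separate matter.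

In this pair the difference changes by 0.3 kcal/mol, within the rule's 0.6 kcal/mol; the trifluoromethyl member stays the lower member, at B3LYP-D3(BJ)/def2-SVP and at ωB97M-V/def2-TZVP.

How often such an estimate holds was counted on some computed cases of the class; for further cases it may hold less often.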